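`C[C:9](C)=[O+:5][O-:3].Fc1cccc(C[OH:6])c1`

C9-O6, O3-H6 and O6-H6 are the bonds to look for in this drawing: `C[C:9](C)=[O+:5][O-:3].Fc1cccc(C[OH:6])c1>>C[C:9](C)([O:5][OH:3])[O:6]Cc1cccc(F)c1`. As drawn, from left to right, this step is an addition of the O-H bond of a single water or alcohol molecule across a carbonyl oxide, computed in the gas phase.

On the left stand two molecules. The carbonyl oxide `C[C:9](C)=[O+:5][O-:3]` has C9 carrying two methyl groups and a double bond to O5; O5 bears the formal positive charge, and O3, bonded to O5, bears the formal negative charge. The alcohol `[OH:6]Cc1cccc(F)c1` is a benzyl alcohol: O6 carries H6 and a methylene group, and that methylene group stands on a benzene ring with a fluorine in the meta position. On the right stands one molecule, `C[C:9](C)([O:5][OH:3])[O:6]Cc1cccc(F)c1`, with no formal charges left. C9-O6 forms, a new bond between the alcohol oxygen and the central carbon of the carbonyl oxide. O6-H6 breaks and O3-H6 forms: H6 passes from O6 to O3. C9-O5 drops to a single bond. In the product, C9 is bonded to two oxygens, O6 and O5. O6 links C9 to the methylene group, an ether link, and O5 links C9 to O3, which ends the chain with the former H6 as a hydroperoxide group.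

Electronic energies in the gas phase are used throughout; a reaction energy is the difference between the separate, relaxed molecules of the two sides; one set of geometries, optimised at B3LYP-D3(BJ)/def2-SVP, serves both levels. This step's reaction energy reads -37.1 kcal/mol at B3LYP/def2-SVP and -44.0 kcal/mol at B3LYP-D3(BJ)/def2-SVP: a shift of -6.9 kcal/mol. In this class, with 95 steps counted, shifts run from -6.9 kcal/mol to -2.8 kcal/mol in eight cases of ten, with a median of -4.5 kcal/mol; this step is among those counted and lies at the lower end of that span. For a further step in this class, the reaction energy at B3LYP-D3(BJ)/def2-SVP is estimated as the one at B3LYP/def2-SVP less 4.5 kcal/mol, with a margin of 2.4 kcal/mol, that span's farthest reach from its median; such a margin covers the move from one level to the other and says nothing of the error left at the second. On this step: -37.1 kcal/mol less 4.5 kcal/mol gives -41.6 kcal/mol; the value computed at B3LYP-D3(BJ)/def2-SVP is -44.0 kcal/mol; 2.4 kcal/mol apart, inside the margin.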